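Notes to self on a pair of ring closures. Start with the drawn structures. The methyl member is `C[C:2]1=[C:6](O)C[N:8]=[CH:7]1>>C[C:2]1=[CH:7][N:8]2C[C:6]21O` and the hydrogen member is `O[C:6]1=[CH:2][CH:7]=[N:8]C1>>O[C:6]12C[N:8]1[CH:7]=[CH:2]2`. Both reactants are five-membered rings. C6 carries the hydroxyl group and is double-bonded to C2; C7 sits between C2 and N8 and is double-bonded to N8; a ring methylene links N8 back to C6. In the step C6-N8 forms across the ring. C6-C2 drops to a single bond, the bond between C2 and C7 rises to a double bond, and C7-N8 drops to a single bond. The product has the new bond shared between a three-membered and a four-membered ring.

What is changed: the group on C2, methyl or hydrogen. C2 is no end of the new bond. It is the direct neighbour of C6, and it belongs to the double bonds that shift.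

Now the blind forecast, made from the structures alone. The forecaster reasoned that the methyl group stabilises the reactant's double bond at C2, where every position carries a substituent. It reasoned that the product's double bond at C2 would carry fewer substituents and would profit from the methyl group to a smaller degree. The forecaster concluded that the methyl group should stabilise the reactant more than the transition state. It also expected the methyl group to be pushed toward the hydroxyl group as C6 bonds to N8. The forecaster judged both effects small, since the methyl group sits on no bond-forming atom. The hydrogen member was expected to have the lower barrier, by a small gap.

Convention for the energies: barriers are counted from the minimum at the reactant end of the path; unless something else is named they are given in electronic energy, in the gas phase, at ωB97M-V/def2-TZVP//B3LYP-D3(BJ)/def2-SVP. On which member, the blind forecast that the hydrogen member would have the lower barrier holds: the barrier in electronic energy above the minimum at the reactant end of the path at ωB97M-V/def2-TZVP//B3LYP-D3(BJ)/def2-SVP in the gas phase for the hydrogen member, 69.0 kcal/mol, is lower than that for the methyl member, 70.5 kcal/mol. The blind forecast of 1.5 kcal/mol for the gap by which the hydrogen member would lie below the other, both barriers taken in electronic energy above the minimum at the reactant end of the path at ωB97M-V/def2-TZVP//B3LYP-D3(BJ)/def2-SVP in the gas phase, came out exactly right, which counts as a hit.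

Going from one member to the other, the barrier in electronic energy above the minimum at the reactant end of the path at ωB97M-V/def2-TZVP//B3LYP-D3(BJ)/def2-SVP in the gas phase of the methyl member lies 1.5 kcal/mol above that of the hydrogen member.

Next, the transition states, where C6 and N8 form a ring of three atoms with the spectator methylene, while the bonds that change make the larger ring of C6, C2, C7 and N8. A note on terms: by bond order is meant the Wiberg bond order in the IAO basis, at B3LYP-D3(BJ)/def2-SVP. The bond to ask about is C6-N8, the neighbour of the changed position. The calculation finds that the share of its change in bond order that C6-N8 has made at the transition state of the hydrogen member, 52%, and that at the transition state of the methyl member, 48%, are about the same. As for the place on the path, the transition state is central in both members.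

Where the step ends: the reaction energy in electronic energy between the minima at the two ends of the path at ωB97M-V/def2-TZVP//B3LYP-D3(BJ)/def2-SVP in the gas phase for the methyl member, 53.0 kcal/mol, is lower than that for the hydrogen member, 55.2 kcal/mol. At this level, the forecaster's guess that the product would profit less than the reactant from the methyl group does not hold.

Two further values are worth keeping side by side. The methyl member has a barrier of 71.4 kcal/mol in electronic energy above the minimum at the reactant end of the path at B3LYP-D3(BJ)/def2-SVP in the gas phase for the methyl member. The hydrogen member has a barrier of 70.7 kcal/mol in electronic energy above the minimum at the reactant end of the path at B3LYP-D3(BJ)/def2-SVP in the gas phase for the hydrogen member.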